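I start with what is drawn. The diene is `C/[CH:9]=[CH:3]/[CH:5]=[CH:8]/Cl`. C9 carries a methyl group, C8 carries a chlorine, and C3 and C5 lie between them. The partner is `[CH2:6]=[CH:7]C(=O)OC`. Its C7 bears the ester group, and C6 is a plain methylene end. Two bonds form, C9-C7 and C8-C6. C3-C5 rises to a double bond. C9-C3, C5-C8 and C7-C6 each drop to a single bond. The product `COC(=O)[C@H]1C[C@@H](Cl)C=C[C@H]1C` is a cyclohexene. At the transition state the reacting atoms form a ring of six, endo, with the diene s-cis.

What would one expect from the structures alone? The forecaster reasoned that the ester group on C7 should be the main driver of the addition. It thought the methyl group would help the diene slightly, and that the chlorine would change the barrier only slightly. The forecaster argued that groups on both diene ends should slow the reaction somewhat. For the reaction energy, the forecaster reasoned that trading two pi bonds for two sigma bonds should release much energy, and it expected the adjacent substituents on the new ring to take some of that back.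

Now I need an energy, and a convention for it: what follows is electronic energy at ωB97M-V/def2-TZVP on geometries from B3LYP-D3(BJ)/def2-SVP in the gas phase wherever nothing else is named, with each barrier counted from the separated molecules. For this saddle point I get a barrier in electronic energy above the separated molecules at ωB97M-V/def2-TZVP//B3LYP-D3(BJ)/def2-SVP in the gas phase that comes to 16.5 kcal/mol. The blind forecast of 17.5 kcal/mol for the barrier in electronic energy above the separated molecules at ωB97M-V/def2-TZVP//B3LYP-D3(BJ)/def2-SVP in the gas phase was 1.0 kcal/mol too high, which counts as a hit. On the energy of ring closure, the blind forecast of -37.0 kcal/mol for the reaction energy in electronic energy between the separate, relaxed molecules of the two sides at ωB97M-V/def2-TZVP//B3LYP-D3(BJ)/def2-SVP in the gas phase was 7.2 kcal/mol too high.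

That barrier is one of several for the same saddle point. I go through the kinds in turn. Zero-point energy comes next: going from electronic energy to electronic energy with zero-point energy at B3LYP-D3(BJ)/def2-SVP in the gas phase raises the barrier, counted from the separated molecules, by 1.9 kcal/mol. Then the thermal terms: going from electronic energy to enthalpy at B3LYP-D3(BJ)/def2-SVP in the gas phase moves the barrier, counted from the separated molecules, by 1.0 kcal/mol, which counts as about the same. Then the step that matters to me: going from electronic energy to free energy (harmonic, 1 atm) at B3LYP-D3(BJ)/def2-SVP in the gas phase raises the barrier, counted from the separated molecules, by 15.6 kcal/mol. The calculation arrives at a barrier in free energy (harmonic, 1 atm) above the separated molecules at ωB97M-V/def2-TZVP//B3LYP-D3(BJ)/def2-SVP in the gas phase that comes to 32.1 kcal/mol. With the low modes handled the other way, I find a barrier in free energy (low modes after Grimme, 1 atm) above the separated molecules at ωB97M-V/def2-TZVP//B3LYP-D3(BJ)/def2-SVP in the gas phase that comes to 32.6 kcal/mol.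

One choice remains, the standard state. The standard state of a free energy for dissolved species sets every species at unit molar concentration and not at unit pressure of an ideal gas. On that footing the harmonic value is a barrier in free energy (harmonic, 1 M) above the separated molecules at ωB97M-V/def2-TZVP//B3LYP-D3(BJ)/def2-SVP in the gas phase that comes to 30.2 kcal/mol. The last variant combines both changes and is a barrier in free energy (low modes after Grimme, 1 M) above the separated molecules at ωB97M-V/def2-TZVP//B3LYP-D3(BJ)/def2-SVP in the gas phase that comes to 30.7 kcal/mol.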